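The fluoro member as drawn: `O=[C:9]=[CH:8]F.CC(C)[CH:4]=[O:3]>>CC(C)[C@H:4]1[C@@H:8](F)[C:9](=O)[O:3]1`. The tert-butyl member as drawn: `CC(C)(C)[CH:8]=[C:9]=O.CC(C)[CH:4]=[O:3]>>CC(C)[C@@H:4]1[C@H:8](C(C)(C)C)[C:9](=O)[O:3]1`. Taken from left to right as drawn, the one reaction is a [2+2] cycloaddition of a ketene with a carbonyl compound to a beta-lactone and so is the other.

Same in both reactions: the carbonyl compound `CC(C)[CH:4]=[O:3]` on the left, whose reacting atoms are C4 and O3. Beside it stands a ketene with reacting atoms C8 and C9, `O=[C:9]=[CH:8]F` in the fluoro member and `CC(C)(C)[CH:8]=[C:9]=O` in the tert-butyl member. Each left-hand side is two separate molecules; each right-hand side is one, the beta-lactone `CC(C)[C@H:4]1[C@@H:8](F)[C:9](=O)[O:3]1` in the fluoro member and `CC(C)[C@@H:4]1[C@H:8](C(C)(C)C)[C:9](=O)[O:3]1` in the tert-butyl member. That molecule contains a four-membered ring of three carbons and one oxygen. Two bonds are new on the right in both members: C8-C4, carbon to carbon, and C9-O3, carbon to oxygen. What is gone is the double bond in two places: C8-C9 drops to a single bond, and C4-O3 drops to a single bond. The one changed group sits on C8: a fluorine atom in the fluoro member, a tert-butyl group in the tert-butyl member. On the left-hand side C8 carries it as a ketene carbon, on the right-hand side as a ring carbon, so on each side the group stands directly on an atom whose bonds change.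

Either member's reaction energy is a difference between the separate, relaxed molecules of the two sides: right-hand side less left-hand side; the reaction energies compared come from the single level B3LYP-D3(BJ)/def2-SVP, for the gas phase; the structures of reactants and products were optimised once, at B3LYP-D3(BJ)/def2-SVP, and their harmonic frequencies come from that level too; which member has the lower, that is the more negative, reaction energy is said only for differences above 1.0 kcal/mol; zero-point correction means adding, for each molecule, the energy that its harmonic vibrations keep at absolute zero. In electronic energy the reaction energy of the fluoro member is -45.3 kcal/mol and that of the tert-butyl member -29.4 kcal/mol; the difference comes to 15.9 kcal/mol, and the lower value belongs to the fluoro member. In the zero-point-corrected energy the fluoro member shows a reaction energy of -40.2 kcal/mol, the tert-butyl member one of -24.2 kcal/mol; the fluoro member's reaction energy is the lower of the two, by 16.0 kcal/mol. Run the tert-butyl member's reaction forwards and the fluoro member's backwards, on paper: the energy of that exchange is the tert-butyl member's reaction energy less the fluoro member's. On going from electronic energy to the zero-point-corrected energy the reaction energy of the fluoro member shifts by +5.1 kcal/mol, the one of the tert-butyl member by +5.2 kcal/mol; that takes the difference from +15.9 kcal/mol to +16.0 kcal/mol: a change of 0.1 kcal/mol. Within the class (461 counted pairs from 357 reactions), one reaction energy shifts by 4.8 kcal/mol and a pair's difference by 0.2 kcal/mol (median sizes); in eight pairs out of ten the difference changes by 0.4 kcal/mol at most; ranking is possible in electronic energy for 393 pairs: in the zero-point-corrected energy the ranking comes out the same in 388, opposite in none, too close to call in 5; this pair was itself counted. Given a further pair from this class, the difference in electronic energy is kept as the estimate in the zero-point-corrected energy, with 0.4 kcal/mol either way covering eight cases out of ten; the lower member stays the lower in 388 of 393 pairs that can be ranked; the 0.2 kcal/mol of a difference compares with 4.8 kcal/mol for a reaction energy on its own: at least double; the accuracy of the harmonic treatment is not what these counts test. This pair: a change of 0.1 kcal/mol in the difference, within the 0.4 kcal/mol that covers eight pairs in ten; in electronic energy as in the zero-point-corrected energy, the lower reaction energy belongs to the fluoro member.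

How often such an estimate holds was counted on some computed cases of the class; for further cases it may hold less often.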